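`CC1=C(/C=C/C(C)=[CH:7]/[C:4]([N:1]([CH3:5])[c:6]2ccc(C(=O)O)c[cH:3]2)=[O:2])C(C)(C)CCC1`

A: On both sides of the step every bond stays in place: N1 keeps its methyl C5 and its benzene ring through C6, and C4 keeps O2 and the chain through C7. The acid group on the benzene ring and the carbon ring at the far end of the chain stay as drawn too. `CC1=C(/C=C/C(C)=[CH:7]/[C:4]([N:1]([CH3:5])[c:6]2ccc(C(=O)O)c[cH:3]2)=[O:2])C(C)(C)CCC1`

B: The moving part is C4-N1. The motion is a turn about the bond from carbon to nitrogen of an N-aryl amide.

A: Which source stands behind the values?

B: The source of coordinates and energies is OrbMol v2, which is a neural network potential.

A: Take the blind forecast first, made from the drawing alone.

B: The forecaster saw the aryl ring standing well out of the amide plane, as a flat arrangement would press it against either O2 or the hydrogen at C7. In the starting form that ring lay beside O2, its electron cloud facing the oxygen lone pairs, and the forecaster took this as the poorer arrangement once nitrogen carried a methyl. The end form put the small methyl C5 beside O2 and tucked the ring toward the chain, and the forecaster judged it the more stable form. The para acid was thought to ease the repulsion with oxygen without reversing that order. The barrier was traced to lost donation from nitrogen into the carbonyl, and it was placed below that of a simple dialkyl amide, as the aryl group competed for the nitrogen lone pair, the conjugated chain already fed the carbonyl, and the crowded start stood raised. At the saddle, C4-N1 was expected to lose partial double-bond character and stretch.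

A: Now the calculation. Where does O2 sit at each end?

B: The side of O2 is held by C6 in the first minimum and by C5 in the second minimum.

A: And the torsions along the way?

B: The torsion angle O2-C4-N1-C5 passes from about 160° in the first minimum to 74° at the transition state and to about 10° in the second minimum. The torsion angle O2-C4-N1-C6 goes from about -5° through -70° at the transition state to about -175°. At the transition state both groups on N1 lean toward O2, one on each face of the carbonyl plane.

A: What does the axis do?

B: C4-N1 passes from 1.39 Å in the first minimum to 1.46 Å at the saddle and to 1.39 Å in the second minimum. On the axis at the transition state the forecaster said 1.44 Å, which is 0.02 Å too short.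

A: What of the atoms around it?

B: The sum of the three bond angles at N1 goes from 358° in the first minimum to about 350° at the saddle point and to 360° in the second minimum. At the saddle point the departure from flat about N1-C6 comes to about 25°; it is about 45° in the first minimum and about 50° in the second minimum. At the transition state C4-O2 is 1.21 Å; it is 1.22 Å in the first minimum and 1.22 Å in the second minimum.

A: What else moves along?

B: A turn about C7-C4 comes with the motion, and N1-C6 turns as well on the way.

A: What stands behind the energies?

B: The potential stands in for ωB97M-V/def2-TZVPD.

A: Then give me the climb.

B: Gas-phase electronic energy is meant, measured from the starting form, unless said otherwise. The climb carries an 8.1 kcal/mol barrier in electronic energy. The barrier comes from a single initial conformer.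

A: How did the forecast fare?

B: The forecast of 12.5 kcal/mol for the barrier in electronic energy came out 4.4 kcal/mol too high. The same climb comes to a barrier of 8.0 kcal/mol in free energy at 298 K, low modes treated after Grimme. Only one of the two paths over the top was computed.

A: And the two ends?

B: The end lies 3.5 kcal/mol below the start in electronic energy. The guess for the end minus the start in electronic energy, -2.5 kcal/mol, was 1.0 kcal/mol too high. The free energy of the step at 298 K comes to -3.7 kcal/mol. The second minimum faces a return barrier of 11.6 kcal/mol in electronic energy.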